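The path begins with two separate molecules, each with every bond as drawn: `C/[N+:4]([O-:3])=[CH:9]/c1cccs1.NC(=O)[CH:5]=[CH2:2]>>C[N:4]1[O:3][C@@H:5](C(N)=O)[CH2:2][C@H:9]1c1cccs1`. As drawn, from left to right, this step is a 1,3-dipolar cycloaddition of a nitrone to an alkene.

In the nitrone, N4 carries a formal positive charge and O3 a formal negative charge; N4 is joined to O3, to a methyl group and, by a double bond, to C9. C9 bears one hydrogen and the thiophene ring. In the alkene, C2 is a methylene end joined by a double bond to C5, and C5 bears the carbamoyl group. Reading across the arrow, C9-C2 forms and O3-C5 forms, while C9-N4 drops to a single bond and C2-C5 drops to a single bond. The nitrone contributes three atoms to the new ring, O3, N4 and C9, and the alkene contributes two, C2 and C5. In that ring, C5 stands next to O3 and keeps the carbamoyl group, C9 stands next to N4 and keeps the thiophene ring, and C2 lies between C5 and C9 as a methylene unit. The methyl group stays on N4. The transition state of this path has the exo shape, with the carbamoyl group as reference group, and the carbonyl group on C5 is s-cis.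

What the drawing leaves open is how the energy and the distances run along the path. The setting, unless another is named: electronic energy, B3LYP-D3(BJ)/def2-SVP, the gas phase, with a barrier measured from the complex of the two partners. By bond order is meant the Wiberg bond order in the IAO basis.

The atoms to follow are the pair C9 and C2 and the pair O3 and C5. 25% of the way along the stretch of the path in which the bonds change, the electronic energy at B3LYP-D3(BJ)/def2-SVP in the gas phase lies 14.7 kcal/mol above the complex of the two partners; C9-C2 measures 2.42 Å (bond order 0.14), O3-C5 measures 2.36 Å (0.12).

Where does the transition state lie? The transition state comes at 51% of the stretch of the path in which the bonds change. How high does it stand? The calculation finds a barrier of 21.3 kcal/mol above the complex of the two partners, in electronic energy at B3LYP-D3(BJ)/def2-SVP in the gas phase, with a barrier of 22.9 kcal/mol above the complex of the two partners, in electronic energy at ωB97M-V/def2-TZVP//B3LYP-D3(BJ)/def2-SVP in the gas phase beside it. How far have the bond changes come there? Judged by how far the bond changes have come at the transition state, 43% on average (under 40% early, over 60% late), the transition state is central; the per cent of the stretch says where it lies on the way, which is another measure. Along the path the bonds change in one stage.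

The pairs C9 with C2 and O3 with C5 now come up again at that point of the path. 51% of the way along the stretch of the path in which the bonds change, the electronic energy at B3LYP-D3(BJ)/def2-SVP in the gas phase lies 21.3 kcal/mol above the complex of the two partners; C9-C2 measures 2.07 Å (bond order 0.47), O3-C5 measures 2.11 Å (0.36).

The point at 51% of that stretch is not the path's end: its energy stands 35.1 kcal/mol above the minimum at the product end of the path. The calculation gives a reaction energy of -13.8 kcal/mol between the minima at the two ends of the path, in electronic energy at B3LYP-D3(BJ)/def2-SVP in the gas phase.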